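The bonds that have to be made and broken in `C[C:8]1=[CH:7][C@@H:4](c2cccnc2)[O:5]1>>C[C:8](/[CH:7]=[CH:4]/c1cccnc1)=[O:5]` all lie within the four-membered ring of the reactant. O5-C4 breaks, and it is the one bond of the step that is lost outright. No new bond forms between atoms that are unbonded in the reactant: the other three changes are changes of order between neighbours. O5-C8 rises to a double bond, C7-C4 rises to a double bond, and C8-C7 drops to a single bond. Read from the reactant `C[C:8]1=[CH:7][C@@H:4](c2cccnc2)[O:5]1`, the ring holds one oxygen and three carbons: O5 is bonded to C4 and C8, and C8 carries a double bond to C7. C8 bears the methyl group, C7 bears one hydrogen, and C4 bears one hydrogen and the pyridine ring, which makes C4 the one stereocentre of the drawn reactant. The pyridine ring is attached through a carbon separated from the ring nitrogen by one further carbon, and none of its atoms is labelled. In the product `C[C:8](=[O:5])/[CH:7]=[CH:4]/c1cccnc1` the same four atoms form an open chain in the sequence C4, C7, C8, O5, with a double bond at each end and a single bond in the middle. O5 is now the oxygen of a methyl ketone, with C8 as its carbonyl carbon. The stereocentre at C4 is gone, and C7-C4 is drawn trans, with the pyridine ring and the acetyl group on opposite sides. Outside the pyridine ring, the reactant as drawn has one double bond and the product has two. No atom enters or leaves, so the step is an isomerisation. How high is the barrier on the way from the ring to the open chain?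

Each number in a solvent rests on single points at the gas-phase geometries, in electronic energy at B3LYP-D3(BJ)/def2-SVP, and is set against the gas phase; the barrier is counted from the minimum at the reactant end of the path; up to 0.5 kcal/mol counts as about the same. Between these two structures the calculation finds a barrier of 18.0 kcal/mol in the gas phase. For acetonitrile, the conductor-like model lowers the barrier by 1.2 kcal/mol; SMD lowers it by 0.9 kcal/mol. For toluene, the conductor-like model lowers the barrier by 0.7 kcal/mol; SMD lowers it by 0.6 kcal/mol. In the conductor-like model the barrier comes out about the same in acetonitrile and in toluene: 0.5 kcal/mol apart. Charges are IAO charges. The labelled atoms are the ring atoms C4, O5, C7 and C8 of the drawn reactant: O5-C4 breaks, O5-C8 rises to a double bond, C7-C4 rises to a double bond, and C8-C7 drops to a single bond. Signs aside, the labelled atoms bear 0.12 e more charge at the transition state than at the reactant end of the path. In every 100 steps computed alike whose labelled atoms bear over 0.10 e more charge, signs aside, at the transition state, acetonitrile in the conductor-like model lowers the barrier in 64, raises it in 16 and leaves it about the same in 20: this step belongs to the 64 with the lower barrier; in SMD acetonitrile lowers this step's barrier.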